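A: `C[C:11]1=[C:12](N)[NH:4][CH2:3][CH:13]1C>>C/[C:11](=[C:12](\N)[NH+:4]=[CH2:3])[CH-:13]C` is the first reaction. `C[CH:6]1[CH:1]=[N:14][O:7][CH2:10]1>>[N+:14](=[O:7])=[CH-:1].C[CH:6]=[CH2:10]` is the second reaction. Each starts from a single ring molecule, and nothing else goes in.

B: Take the first reaction. What is the ring?

A: `C[C:11]1=[C:12](N)[NH:4][CH2:3][CH:13]1C`, a ring of five atoms: C11, C12, N4, C3 and C13. C11 and C12 share the double bond of the ring. C11 bears a methyl group, and C12 bears an amino group outside the ring. N4 is the ring nitrogen with one hydrogen, C3 is a methylene group, and C13 is a saturated carbon with a methyl group and one hydrogen.

B: Which ring bond goes?

A: C13-C3 breaks. It joins the methylene carbon to the methyl-bearing saturated carbon, and it is the one place where this ring is cut. C3-N4 rises to a double bond. C3 ends as a terminal methylene group on nitrogen.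

B: And what stands at the end that was absent at the start?

A: `C/[C:11](=[C:12](\N)[NH+:4]=[CH2:3])[CH-:13]C`, an open chain, and it is one molecule. N4 carries a formal positive charge and C13 a formal negative charge, where the ring was drawn neutral at every atom. C11 and C12 are drawn with a double bond on either side of the arrow, and the amino group and the methyl groups stay on their carbons.

B: How high does the saddle point stand above that ring, in each kind of energy?

A: All barriers here stand at ωB97M-V/def2-TZVP on geometries from B3LYP-D3(BJ)/def2-SVP in the gas phase; each barrier is counted from the minimum at the reactant end of the path. Temperature 298.15 K; zero-point and thermal terms from the frequencies at B3LYP-D3(BJ)/def2-SVP. From electronic energy to free energy, the first reaction's barrier in kcal/mol reads 60.2, 57.6 (zero-point energy added), 58.0 (enthalpy), 57.0 (free energy, harmonic, 1 atm), 57.2 (free energy, low modes after Grimme, 1 M).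

B: Now the second reaction. What goes in there?

A: `C[CH:6]1[CH:1]=[N:14][O:7][CH2:10]1`, again a ring of five atoms: C6, C1, N14, O7 and C10. C1 and N14 share a double bond, N14 is bonded to O7, and O7 is bonded to the methylene carbon C10. C6 is a saturated carbon with a methyl group, and it stands between C1 and C10.

B: A ring gives two molecules only when it is cut in two places. Which places?

A: C6-C1 breaks and C10-O7 breaks. C6-C10 rises to a double bond, and O7-N14 rises to a double bond. At the saddle point the reacting atoms form a ring of five atoms.

B: What comes out?

A: `[N+:14](=[O:7])=[CH-:1]` and `C[CH:6]=[CH2:10]`. The three-atom fragment holds C1, N14 and O7 in a row, with a formal positive charge on N14 and a formal negative charge on C1. The other product is propene, built from C6, C10 and the methyl group, and it is neutral at every atom.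

B: And its barrier in the same five kinds of energy?

A: The second reaction's barrier in kcal/mol: electronic energy 63.9; with zero-point energy 59.9; enthalpy 60.7; free energy (harmonic, 1 atm) 59.2; free energy (low modes after Grimme, 1 M) 59.2.

B: Put the two drawings next to each other. Where are they alike?

A: Each reactant is a neutral ring of five atoms with one double bond in the ring, a ring nitrogen, a ring methylene group and a methyl group on a saturated ring carbon. Each ends with a formal positive charge on nitrogen and a formal negative charge on carbon. In each, a carbon-carbon bond of the ring is cut.

B: And where do they part?

A: The ring of the first reaction has an amino group and a further methyl group on the two carbons of its double bond; the ring of the second reaction holds an oxygen next to its nitrogen. In the first reaction the ring double bond joins two carbons, in the second reaction a carbon and a nitrogen. The first reaction cuts its ring in one place, the second reaction in two. On the count of molecules and on hydrogen, the second reaction's one reactant molecule ends as two molecules, the first reaction's stays one; in neither is a hydrogen among the atoms whose bonds form or break.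

B: What does zero-point energy do to each barrier?

A: In the calculation, zero-point energy shifts the second reaction's barrier by -4.0 kcal/mol and the first reaction's by -2.6 kcal/mol; 1.4 kcal/mol lies between the two steps, and the lower one is the second reaction's.

B: And the step from enthalpy to free energy?

A: By the computed frequencies, from enthalpy to free energy (harmonic, 1 atm) the first reaction's barrier shifts by -1.0 kcal/mol and the second's by -1.5 kcal/mol: the two steps are about the same.

B: Where do those zero-point steps stand among other computed reactions of each sort?

A: For the ring that opens to a chain, the first reaction's zero-point step, -2.6 kcal/mol, lies between the first and the last tenth of the 5,363 computed reactions in which one molecule stays one: median -2.2 kcal/mol, first and last tenth -3.9 kcal/mol and -0.9 kcal/mol. For the ring that ends as two molecules, the second reaction's zero-point step, -4.0 kcal/mol, lies between the first and the last tenth of the 1,588 computed reactions in which one molecule ends as more: median -4.2 kcal/mol, first and last tenth -6.1 kcal/mol and -2.3 kcal/mol.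

B: The final kind of free energy uses another standard state. What does that change do?

A: From 1 atm to 1 M neither free-energy barrier moves: in each reaction one species becomes one saddle point.

B: Where does that leave the two barriers relative to each other?

A: The calculation finds that in electronic energy the second reaction's barrier is the higher by 3.7 kcal/mol, in free energy (low modes after Grimme, 1 M) by 2.0 kcal/mol: the gap has shrunk by 1.7 kcal/mol.

B: Is that order of the two zero-point steps common among such pairs?

A: As in 66 of 100 pairs of this kind, the reaction whose molecule ends as more has the lower zero-point step.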